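Look with me at the reactant, `[H]/N=C(\C)[N:1](N)[CH:6](C)[NH2:2]`, and read off what sits around the reacting atoms. C6 is a saturated carbon that carries four different things: a methyl group, the hydrogen H6, the amino nitrogen N2, and the nitrogen N1. N1 in turn bears an amino group of its own and the carbon of an imine that holds a methyl group. What leaves? Ammonia, `[NH3:2]`. To make it, N2 has to take H6 from the very carbon to which it is bonded. So C6-N2 breaks, C6-H6 breaks, and N2-H6 forms, all in the same step. What remains is `[H]/N=C(C)/[N+:1](N)=[C-:6]/C`, drawn with a positive formal charge on N1 and a negative one on C6; there C6-N1 rises to a double bond.

Which atoms form the ring at the saddle point? C6, N2 and H6, a ring of three, while N1 stands outside it with its changing bond to C6.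

The saddle point and the minima on both sides of it were optimised at B3LYP-D3(BJ)/def2-SVP; every other level named below is a single point on those structures. Now you need a convention for the energies: unless something else is named, an energy here is an electronic energy at B3LYP-D3(BJ)/def2-SVP in the gas phase, and a barrier is counted from the minimum at the reactant end of the path.

Here are the open questions. How far does the barrier of this step differ from level to level? And what does the dispersion term do to it?

Take the dispersion term to begin with: at B3LYP-D3(BJ)/def2-SVP, in electronic energy, the D3(BJ) dispersion term moves the barrier, counted from the minimum at the reactant end of the path, by 0.1 kcal/mol, which counts as about the same.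

Next, leave the geometry's own level for another one. In the calculation, set against B3LYP-D3(BJ)/def2-SVP, M06-2X/def2-TZVP//B3LYP-D3(BJ)/def2-SVP raises the barrier, counted from the minimum at the reactant end of the path, by 6.6 kcal/mol, both in electronic energy in the gas phase.

And the remaining level? For it, set against B3LYP-D3(BJ)/def2-SVP, ωB97M-V/def2-TZVP//B3LYP-D3(BJ)/def2-SVP raises the barrier, counted from the minimum at the reactant end of the path, by 4.9 kcal/mol, both in electronic energy in the gas phase.

With the shifts told, you can put the barriers themselves side by side: keeping the structures of the saddle point and of the minima on both sides as B3LYP-D3(BJ)/def2-SVP gave them, the barrier in electronic energy above the minimum at the reactant end of the path in the gas phase is 68.9 kcal/mol at B3LYP-D3(BJ)/def2-SVP, 68.8 kcal/mol at B3LYP/def2-SVP, 75.5 kcal/mol at M06-2X/def2-TZVP and 73.8 kcal/mol at ωB97M-V/def2-TZVP.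

What of the reaction energy, from the reactant to the ylide-like fragment and ammonia? At the geometry's own level the step has a reaction energy of 43.1 kcal/mol in electronic energy between the minima at the two ends of the path at B3LYP-D3(BJ)/def2-SVP in the gas phase. With the dispersion term left out you find a reaction energy of 41.7 kcal/mol in electronic energy between the minima at the two ends of the path at B3LYP/def2-SVP//B3LYP-D3(BJ)/def2-SVP in the gas phase. The next single point yields a reaction energy of 43.6 kcal/mol in electronic energy between the minima at the two ends of the path at M06-2X/def2-TZVP//B3LYP-D3(BJ)/def2-SVP in the gas phase. The final one comes out as a reaction energy of 41.7 kcal/mol in electronic energy between the minima at the two ends of the path at ωB97M-V/def2-TZVP//B3LYP-D3(BJ)/def2-SVP in the gas phase.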